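`COC(=O)C[N-:4]/[N+:8](C)=[N:1]/C.C[CH:5]=[CH2:6]`

What has to be made and broken at N1-C6 and N4-C5 in `COC(=O)C[N-:4]/[N+:8](C)=[N:1]/C.C[CH:5]=[CH2:6]>>COC(=O)C[N:4]1[N:8](C)[N:1](C)[CH2:6][C@@H:5]1C`?

The step drawn here, read from left to right, is a 1,3-dipolar cycloaddition of an azimine to an alkene.

What are the two molecules? The azimine is a chain of three nitrogens, N4, N8 and N1. N4 carries the formal negative charge and a methylene group that bears the methyl ester. N8 carries the formal positive charge and a methyl group. N1 is double-bonded to N8 and carries a methyl group. The alkene is propene, with its double bond between C5, which bears a methyl group, and the methylene end C6.

Which bonds change? Two bonds form, N1-C6 and N4-C5. No bond is drawn as broken outright. N1-N8 drops to a single bond. C6-C5 drops to a single bond.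

What does the product look like? It is neutral, a five-membered ring running through N4, N8, N1, C6 and C5, and C5 is a stereocentre as drawn.

What shape does the transition state have? It is endo, with the methyl group on C5 as the reference group.

Barriers are heights above the separated molecules; the geometries are those optimised in the gas phase, and a solvent model enters by single-point energies on them; the level is B3LYP-D3(BJ)/def2-SVP throughout, and the kind of energy is electronic. In the gas phase this step's barrier is 21.4 kcal/mol; in a conductor-like polarizable continuum model of toluene it is 22.4 kcal/mol; the shift with the change of medium is +1.0 kcal/mol. Looking at all 203 counted steps of this class, a median shift of +2.3 kcal/mol is found, and a span of +1.0 kcal/mol to +3.5 kcal/mol for eight of ten; this step is one of the counted; it lies at the lower edge of that span. Should a further step of the class come up, the class's rule gives that step's barrier in the conductor-like model of toluene as the one in the gas phase plus 2.3 kcal/mol; the margin that goes with the estimate is 1.3 kcal/mol (so far does the span reach from its median); what the margin covers is the shift's spread among the counted steps, not a model's error; with 1.3 kcal/mol of margin on 2.3 kcal/mol, eight cases of ten share the sign of the shift, while its size runs from +1.0 kcal/mol to +3.5 kcal/mol. For the step at hand, 21.4 kcal/mol plus 2.3 kcal/mol gives 23.7 kcal/mol, while the conductor-like model of toluene gives 22.4 kcal/mol, and that leaves 1.3 kcal/mol, inside the margin; the barrier in the gas phase, left as it is, lies 1.0 kcal/mol from the value computed in the conductor-like model of toluene: nearer than the rule's estimate.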